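We begin at the reactant end of the path, with this bicyclic molecule on the board: `C[C@:9]12[C@@H](C3CC3)[C@H]([N+](=O)[O-])[C@H:3]([N:7]=[N:1]1)[N:6]=[N:5]2`. C9 carries the methyl group and C3 carries one hydrogen, and these two bridgehead carbons are linked by three bridges of two atoms each. One bridge is N1 and N7, joined by a double bond. The second is N5 and N6, also joined by a double bond, with N5 on C9 and N6 on C3. The third is a pair of carbons: the one bonded to C9 bears the cyclopropyl group, and the one bonded to C3 bears the nitro group. On the other side of the arrow we write `C[C:9]1=[N:1][N:7]=[CH:3][C@@H]([N+](=O)[O-])[C@@H]1C1CC1` and `[N:6]#[N:5]`.

As drawn, from left to right, this step is a retro-Diels-Alder loss of dinitrogen from the bicyclic adduct of an azine and an alkene.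

Reading the two sides against each other, we see that C9-N5 and N6-C3 break, and N5 and N6 leave as dinitrogen. What stays behind is a six-membered ring. In it, C9-N1 rises to a double bond, C3-N7 rises to a double bond, and N7-N1 drops to a single bond; in the departing dinitrogen, N5-N6 rises to a triple bond. The nitro group holds the formal charges on both sides of the arrow, a plus on nitrogen and a minus on one oxygen, and the cyclopropyl ring of three carbons stands on both sides too.

We fix two conventions for the walk along the path. For the energies, the level here is B3LYP-D3(BJ)/def2-SVP in the gas phase and the kind of energy electronic energy, save where another is named; a barrier is measured from the minimum at the reactant end of the path. For the bonds, the bond orders are of Wiberg's kind, in the IAO basis.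

Where does the transition state lie? 29% of the stretch of the path in which the bonds change lies before the transition state. Our eyes go to C9-N5 and N6-C3 at that saddle point. 29% into the stretch of the path in which the bonds change, the electronic energy at B3LYP-D3(BJ)/def2-SVP in the gas phase stands at 8.9 kcal/mol above the minimum at the reactant end of the path; C9-N5 is 1.81 Å long (bond order 0.56), N6-C3 is 1.80 Å long (0.57). The climb to this saddle point comes out as an 8.9 kcal/mol barrier above the minimum at the reactant end of the path, in electronic energy at B3LYP-D3(BJ)/def2-SVP in the gas phase. Beside it stands an 11.9 kcal/mol barrier above the minimum at the reactant end of the path, in electronic energy at ωB97M-V/def2-TZVP//B3LYP-D3(BJ)/def2-SVP in the gas phase.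

How far have the bond changes come at that point? Judged by how far the bond changes have come at the transition state, 41% on average (under 40% early, over 60% late), the transition state is central; the per cent of the stretch says where it lies on the way, which is another measure. Which of the two breaking bonds has come further there? At the transition state, C9-N5 and N6-C3 are about equally far along. And along the whole stretch, do C9-N5 and N6-C3 change together or one after the other? Along the path C9-N5 and N6-C3 change together. At what point is each of them half changed? C9-N5 is half changed at 34% of the stretch of the path in which the bonds change, and N6-C3 is half changed at 35% of that stretch. Along the path the bonds change in one stage.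

Beyond the transition state, C9 and N5, and also N6 and C3, are the atoms to watch. 75% into the stretch of the path in which the bonds change, the electronic energy at B3LYP-D3(BJ)/def2-SVP in the gas phase stands at 11.6 kcal/mol below the minimum at the reactant end of the path; C9-N5 is 2.27 Å long (bond order 0.10), N6-C3 is 2.27 Å long (0.11). At 75% of that stretch the path is not yet at its end: the energy there lies 24.4 kcal/mol above the minimum at the product end of the path. For the whole step the calculation gives a -36.0 kcal/mol reaction energy between the minima at the two ends of the path, in electronic energy at B3LYP-D3(BJ)/def2-SVP in the gas phase.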